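`[H]/N=[C:4]1\[C-:3](O)[C:6](C)(C)[N@H+:1]1O`

Study notes on one ring opening, starting with the groups at the reacting atoms as drawn: a hydroxyl group on C3, two methyl groups on C6, a hydroxyl group and a hydrogen on N1, and an imine nitrogen outside the ring on C4, all in `[H]/N=[C:4]1\[C-:3](O)[C:6](C)(C)[N@H+:1]1O>>[H]/N=[C:4](\[C:3](O)=[C:6](C)C)[NH:1]O`. In this step, as in every member of its class, a carbon-nitrogen bond breaks and a carbon-carbon single bond becomes a double bond; the members are steps that start from one molecule, all from a public data set and recomputed here. The sorting looks at the changing bonds and at which of them share an atom, at nothing beyond in the molecule; the members hold up to 10 non-hydrogen atoms.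

The reactant is a four-membered ring of one nitrogen and three carbons, running N1, C4, C3, C6 and back to N1. C3 carries the formal negative charge and N1 the formal positive charge. These two atoms stand opposite each other in the ring, with C4 and C6 between them. The imine nitrogen on C4 carries one hydrogen. N1-C6 breaks and the ring opens, while C3-C6 rises to a double bond. At the saddle point the reacting atoms form a ring of four atoms. The product `[H]/N=[C:4](/[NH:1]O)[C:3](O)=[C:6](C)C` is an open chain, neutral as drawn, with the new double bond joining the hydroxyl-bearing C3 to C6 and its two methyl groups. N1 is now a neutral nitrogen bonded to C4, its hydrogen and its hydroxyl group.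

The geometries come from B3LYP-D3(BJ)/def2-SVP; the barriers, electronic energies in the gas phase, count from the minimum at the reactant end of the path. This step's barrier is 14.0 kcal/mol at B3LYP-D3(BJ)/def2-SVP and 17.4 kcal/mol at ωB97M-V/def2-TZVP: it moves by +3.4 kcal/mol. For that change the class's median is +2.2 kcal/mol over 87 steps computed alike; eight of ten lie between +0.6 kcal/mol and +4.3 kcal/mol; this step lies inside that span. With the median of the class added, the barrier at B3LYP-D3(BJ)/def2-SVP met the one at ωB97M-V/def2-TZVP within 2.1 kcal/mol in eight of ten or more of the counted steps; the same sum and allowance serve for a next step computed alike. Taken as it is, this step's barrier at B3LYP-D3(BJ)/def2-SVP misses the one at ωB97M-V/def2-TZVP by 3.4 kcal/mol; adding the median gives 16.2 kcal/mol and leaves 1.2 kcal/mol: within the allowance. This step is itself among the 87 steps counted.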